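`C[S@:2]([CH2:3][C:6](c1cccc(C#N)c1)=[CH2:8])=[O:5]`

In the left-hand structure, sulfur S2 carries three groups: a methyl group, the oxygen O5 through a double bond, and the methylene carbon C3. Next to C3 stands C6, which bears a benzene ring and a double bond to the terminal methylene carbon C8. The benzene ring has a cyano group meta to C6. The reaction as drawn is `C[S@:2]([CH2:3][C:6](c1cccc(C#N)c1)=[CH2:8])=[O:5]>>C[S:2][O:5][CH2:8][C:6](c1cccc(C#N)c1)=[CH2:3]`. The step drawn here, read from left to right, is a [2,3]-sigmatropic rearrangement of an allylic sulfoxide or selenoxide (the Mislow-Evans type).

One neutral molecule goes to one isomer, with no partner and no second reagent. Sulfur is drawn as a stereocentre on the left, with its configuration defined. The three carbons C3, C6 and C8 form the allylic unit, and S2 and O5 close the chain of reacting atoms across its two ends. Five bonds among these atoms change. C3-S2 breaks, and sulfur parts from the carbon chain at that methylene. C8-O5 forms, and oxygen takes up the other end of the chain. C6-C3 rises to a double bond. C8-C6 drops to a single bond. S2-O5 drops to a single bond. At the saddle point, the reacting atoms S2, C3, C6, C8 and O5 form a ring of five atoms. The methyl group, the benzene ring and the cyano group lie outside the list of changing bonds. What is new in the product is the link from sulfur through oxygen to carbon, with O5 bridging S2 and C8, and a terminal methylene at C3. Sulfur there is drawn with two substituents and no stereocentre.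

Gas phase, electronic energies, barriers from the reactant at its lowest located minimum; the geometries come from B3LYP-D3(BJ)/def2-SVP. The barrier of this step: 11.8 kcal/mol at B3LYP-D3(BJ)/def2-SVP; 24.3 kcal/mol at ωB97M-V/def2-TZVP; the move, +12.5 kcal/mol. In its class, 99 steps computed alike, the same change comes to +12.1 kcal/mol in the median and to between +7.3 kcal/mol and +13.6 kcal/mol in eight of ten: this step lies inside that span. A next step of this class computed alike: its barrier at B3LYP-D3(BJ)/def2-SVP plus the class's median, give or take 4.8 kcal/mol, is what to expect at ωB97M-V/def2-TZVP: it held in eight of ten or more of these steps. For this step too the sum came within the allowance: 23.9 kcal/mol, 0.4 kcal/mol from its barrier at ωB97M-V/def2-TZVP; taken as it is, the barrier at B3LYP-D3(BJ)/def2-SVP misses that at ωB97M-V/def2-TZVP by 12.5 kcal/mol; this step is itself among the 99 steps counted.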